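`FC(F)(F)C[C:2](CC(F)(F)F)=[O+:4][O-:8].C[OH:7]`

Two trifluoroethyl groups sit on C2, the central carbon of the carbonyl oxide `FC(F)(F)C[C:2](CC(F)(F)F)=[O+:4][O-:8]`, each joined to it through its methylene end. A methyl group sits on O7 of the second reactant, methanol, `C[OH:7]`, and H7 is the other atom on that oxygen. The right side of the reaction holds a single molecule, `C[O:7][C:2](CC(F)(F)F)(CC(F)(F)F)[O:4][OH:8]`. As drawn, from left to right, this step is an addition of the O-H bond of a single water or alcohol molecule across a carbonyl oxide, computed in the gas phase.

On the left, the carbonyl oxide is drawn with a double bond between C2 and O4, a formal positive charge on O4 and a formal negative charge on the terminal oxygen O8. Between the two molecules, two bonds form and one breaks. C2-O7 forms, joining the oxygen of methanol to the carbon of the carbonyl oxide. O7-H7 breaks, and O8-H7 forms, which places H7 on the terminal oxygen. C2-O4 drops to a single bond. The formal charges on O4 and O8 are gone on the right, where every atom is drawn neutral. C2, bonded to three atoms on the left, is bonded to four on the right, with O7 as the new neighbour. In the product, O7 bridges the methyl group and C2, while O4 and O8 form a hydroperoxide group on C2 that ends in H7.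

Both reaction energies are taken between the separate, relaxed molecules of the two sides, the reactant side's energy being taken off the product side's; the level is B3LYP-D3(BJ)/def2-SVP in the gas phase, for geometries and harmonic frequencies too; in this class two molecules become one. This step has an electronic reaction energy of -50.6 kcal/mol; with zero-point energy it stands at -47.0 kcal/mol: a correction of +3.6 kcal/mol. Joining two molecules into one turns part of their free motion into vibrations; each vibration holds zero-point energy even at absolute zero, and the product side carries more of that energy. Leaving the class aside and counting all 22,029 computed steps in which two molecules become one, none larger than 28 non-hydrogen atoms, the correction has a median of +4.5 kcal/mol, and four in five lie between +3.4 kcal/mol and +5.6 kcal/mol; for a step whose class is not counted, that gives: electronic reaction energy plus 4.5 kcal/mol, margin 1.1 kcal/mol. That margin comes from the classes counted, most of them cycloadditions, and holds less often outside them. In this class by itself 95 steps are counted: a median correction of +3.7 kcal/mol, with four in five from +2.9 kcal/mol to +4.9 kcal/mol; this step's own correction lies inside that range. To estimate the reaction energy with zero-point energy of a further step of this class, add 3.7 kcal/mol to its electronic reaction energy and allow 1.2 kcal/mol (how far that range reaches from its median); both margins are on the correction between the two kinds of energy, neither on the level's own error. For this step the count of molecules alone leads to -46.1 kcal/mol, the calculation to -47.0 kcal/mol: a gap of 0.9 kcal/mol, inside the count's margin of 1.1 kcal/mol. With the class known, -50.6 kcal/mol plus 3.7 kcal/mol comes to -46.9 kcal/mol, which leaves 0.1 kcal/mol to the computed -47.0 kcal/mol, inside the class's margin of 1.2 kcal/mol; the nearer estimate is the class's.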